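What sits on and next to the reacting atoms in `C/[N+:9]([CH2-:2])=[CH:6]\C#N.FC(F)(F)C(F)(F)[CH:3]=[CH2:1]>>C[N:9]1[CH2:2][C@@H:3](C(F)(F)C(F)(F)F)[CH2:1][C@H:6]1C#N`?

The step drawn here, read from left to right, is a 1,3-dipolar cycloaddition of an azomethine ylide to an alkene.

The ylide is `C/[N+:9]([CH2-:2])=[CH:6]\C#N`. Its nitrogen, N9, carries a formal positive charge and a methyl group. N9 is joined by a single bond to C2, a methylene end with a formal negative charge, and by a double bond to C6. C6 bears one hydrogen and a cyano group, so the cyano group stands directly on a reacting atom. C2 bears two hydrogens and no other group.

What does the alkene bring to the reacting atoms? In `FC(F)(F)C(F)(F)[CH:3]=[CH2:1]`, C1 is a methylene end with two hydrogens. C3 bears one hydrogen and a pentafluoroethyl group. No fluorine stands on C3 itself: the carbon attached to C3 has two fluorines, and the carbon beyond it has three.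

Which atoms become joined? Two bonds form, C6-C1 and C2-C3. The ylide carbon with the cyano group meets the methylene end of the alkene, and the methylene end of the ylide meets the alkene carbon with the pentafluoroethyl group. C1-C3 drops to a single bond, and so does N9-C6. The transition state of this step has the endo shape.

What is new in the product? `C[N:9]1[CH2:2][C@@H:3](C(F)(F)C(F)(F)F)[CH2:1][C@H:6]1C#N` has a five-membered ring of N9, C2, C3, C1 and C6, closed by the two new bonds. N9 is neutral and keeps its methyl group. C3 bears the pentafluoroethyl group and C6 the cyano group, each with one hydrogen, and both carbons are stereocentres as drawn.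

Geometries from B3LYP-D3(BJ)/def2-SVP; on them electronic energies in the gas phase, barriers from the complex of the two partners. The barriers here count from the complex to which the two molecules first bind: at M06-2X/def2-TZVP it lies 6.2 kcal/mol below them, and from them the barrier would read -2.9 kcal/mol, a negative number.

3.3 kcal/mol at M06-2X/def2-TZVP, 3.0 kcal/mol at ωB97M-V/def2-TZVP: this step's barrier moves by -0.3 kcal/mol between the two. Of its class 308 steps are computed alike: for them that move has a median of -0.3 kcal/mol, and eight of ten lie between -0.6 kcal/mol and +0.2 kcal/mol: this step lies inside that span. The class's median move, -0.3 kcal/mol, is small: what counts on a next step of this class computed alike is the allowance: the barrier at M06-2X/def2-TZVP with the median added came within 0.5 kcal/mol of the barrier at ωB97M-V/def2-TZVP in eight of ten or more of these steps. For this step too the sum came within the allowance: 3.0 kcal/mol, 0.0 kcal/mol from its barrier at ωB97M-V/def2-TZVP; without the median added the miss is 0.3 kcal/mol; this step is itself among the 308 steps counted.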